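We start at the board with what is drawn: `FC(F)(F)[C:3]([CH:1]=[CH2:4])=[CH2:8].COC(=O)C[CH:5]=[O:9]>>COC(=O)C[C@@H:5]1[CH2:8][C:3](C(F)(F)F)=[CH:1][CH2:4][O:9]1`. In the diene, C3 carries the trifluoromethyl group and stands between C1 and the methylene end C8, and C4 is the other methylene end, bonded to C1. In the aldehyde, C5 carries a hydrogen, the doubly bonded O9 and a methylene bearing the ester group. Reading across the arrow, C8-C5 forms and C4-O9 forms, so a ring of six atoms closes. C3-C1 rises to a double bond, while C8-C3, C1-C4 and C5-O9 each drop to a single bond.

As drawn, from left to right, this step is a hetero-Diels-Alder reaction of a diene with a heterodienophile.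

The forecaster reasoned that the trifluoromethyl group would drain electron density from the diene. The forecaster thought the aldehyde carbonyl electron-poor as well, and it reasoned that the pairing would have little donor-acceptor bias. The forecaster argued that a strong carbon-oxygen pi bond would make the carbonyl a sluggish partner. The forecaster concluded that the barrier would stand above that of an all-carbon pairing. The forecaster expected a clear release of energy from trading pi bonds for new single bonds. The forecaster reasoned that lost diene conjugation and lost carbonyl stabilization would trim that gain.

Before we talk energies, we fix our convention: here the level is ωB97M-V/def2-TZVP//B3LYP-D3(BJ)/def2-SVP in the gas phase, energies are told in electronic energy and a barrier is measured from the separated molecules, save where something else is named. The transition state computed for this step is the exo one; the endo one lies lower in energy. The calculation gives a 24.9 kcal/mol barrier above the separated molecules, in electronic energy at ωB97M-V/def2-TZVP//B3LYP-D3(BJ)/def2-SVP in the gas phase. The blind forecast of 27.0 kcal/mol for the barrier in electronic energy above the separated molecules at ωB97M-V/def2-TZVP//B3LYP-D3(BJ)/def2-SVP in the gas phase proved 2.1 kcal/mol too high.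

Now we walk through the kinds of energy for this same saddle point. Adding zero-point energy, we have a 26.9 kcal/mol barrier above the separated molecules, in electronic energy with zero-point energy at ωB97M-V/def2-TZVP//B3LYP-D3(BJ)/def2-SVP in the gas phase. Enthalpy brings us to a 26.0 kcal/mol barrier above the separated molecules, in enthalpy at ωB97M-V/def2-TZVP//B3LYP-D3(BJ)/def2-SVP in the gas phase. With free energy, we reach a 39.7 kcal/mol barrier above the separated molecules, in free energy (harmonic, 1 atm) at ωB97M-V/def2-TZVP//B3LYP-D3(BJ)/def2-SVP in the gas phase.

Next come the soft vibrations. In the treatment after Grimme, each vibration's entropy lies between that of a harmonic oscillator and that of a free rotor, the softer vibration standing closer to the rotor, while zero-point energy and enthalpy stay harmonic. Treating the low modes this way, we arrive at a 41.1 kcal/mol barrier above the separated molecules, in free energy (low modes after Grimme, 1 atm) at ωB97M-V/def2-TZVP//B3LYP-D3(BJ)/def2-SVP in the gas phase.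

The standard state is the remaining change on our board. The harmonic treatment then gives a 37.9 kcal/mol barrier above the separated molecules, in free energy (harmonic, 1 M) at ωB97M-V/def2-TZVP//B3LYP-D3(BJ)/def2-SVP in the gas phase. The treatment after Grimme gives a 39.2 kcal/mol barrier above the separated molecules, in free energy (low modes after Grimme, 1 M) at ωB97M-V/def2-TZVP//B3LYP-D3(BJ)/def2-SVP in the gas phase.

Now we turn to where the step leads. The path ends with a -27.2 kcal/mol reaction energy between the minima at the two ends of the path, in electronic energy at ωB97M-V/def2-TZVP//B3LYP-D3(BJ)/def2-SVP in the gas phase. Our second entry is a -23.7 kcal/mol reaction energy between the minima at the two ends of the path, in electronic energy at B3LYP-D3(BJ)/def2-SVP in the gas phase. We also write a -31.9 kcal/mol reaction energy between the separate, relaxed molecules of the two sides, in electronic energy at ωB97M-V/def2-TZVP//B3LYP-D3(BJ)/def2-SVP in the gas phase. The blind forecast of -24.0 kcal/mol for the reaction energy in electronic energy between the separate, relaxed molecules of the two sides at ωB97M-V/def2-TZVP//B3LYP-D3(BJ)/def2-SVP in the gas phase proved 7.9 kcal/mol too high.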